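`C[C:1](=[CH2:6])[CH-:3][N+:4](c1ccccc1Cl)=[CH2:8]`

The reactant is a single open chain of five atoms, C6, C1, C3, N4 and C8, with a methylene carbon at each end. C1 bears a methyl group and is joined to the methylene end C6 by a double bond. C3, next along the chain, bears one hydrogen and a formal negative charge. N4 bears a formal positive charge and a phenyl ring with a chlorine atom ortho to the nitrogen, and it is joined to the other methylene end, C8, by a double bond. The reaction as drawn is `C[C:1](=[CH2:6])[CH-:3][N+:4](c1ccccc1Cl)=[CH2:8]>>C[C:1]1=[CH:3][N:4](c2ccccc2Cl)[CH2:8][CH2:6]1`. The two ends of the chain meet, and the C8-C6 bond forms. No bond breaks in the drawing. In the same step, N4-C8 drops to a single bond, C1-C6 drops to a single bond and C3-C1 rises to a double bond. The product is an uncharged molecule with a new five-membered ring, in which C8 and C6 are adjacent methylene groups and N4 is the one ring atom that is not carbon.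

This reaction's class has a card (the numbers of one class's reactions, counted together), which rests on 49 reactions of our own computing; each is, as drawn, a 1,5-electrocyclisation of a C-vinyl azomethine ylide; these reactions all start from an N-methyl azomethine ylide with a CH2 end and a 1-substituted vinyl group on its other carbon, or an azomethine ylide with a CH2 end and a prop-1-en-2-yl group on its other carbon and a carbon group on nitrogen. Measured from the minimum at the reactant end of the path, every barrier here is an electronic energy at ωB97M-V/def2-TZVP//B3LYP-D3(BJ)/def2-SVP in the gas phase. On the card the middle eight tenths of the barriers run from 7.5 kcal/mol to 10.5 kcal/mol, around a median of 8.8 kcal/mol. Estimating each member by the median of all the others gives a mean absolute error of 1.0 kcal/mol, and 88% of the members come out within two kcal/mol. For this reaction the estimate, the median of the other members, is 8.8 kcal/mol. For this reaction the calculation gives a barrier of 8.8 kcal/mol. Of the card's barriers eight in ten fill a range, and this one lies inside it. The estimate meets the calculated barrier to the tenth; the card's mean error is 1.0 kcal/mol. At the saddle point, for C8-C6 the card's middle eight tenths run from 2.43 Å to 2.54 Å, the card's estimate is 2.50 Å, the calculated length 2.53 Å.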